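Look at what you are given: `O=[N+]([O-])c1cccc([C:6]#[N+:7][O-:5])c1.C[C:8]#[C:9]Br>>C[c:8]1[c:6](-c2cccc([N+](=O)[O-])c2)[n:7][o:5][c:9]1Br`. C6 carries a benzene ring with a nitro group on it, and C6 is bonded to N7, which is bonded to O5. On the other molecule, C8 carries a methyl group and C9 carries a bromine, and these two carbons share a triple bond. Partner A is `O=[N+]([O-])c1cccc([C:6]#[N+:7][O-:5])c1`, which bears O5, C6 and N7, and partner B is `C[C:8]#[C:9]Br`, which bears C8 and C9. As drawn, from left to right, this step is a 1,3-dipolar cycloaddition of a nitrile oxide to an alkyne.

Which bonds have to form? You need C6-C8 on one side and O5-C9 on the other, and a ring of five atoms closes: C6, N7, O5, C9 and C8. Keep one convention in mind for everything that comes: bond orders are Wiberg bond orders in the IAO basis and charges are IAO charges, at B3LYP-D3(BJ)/def2-SVP.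

What would you say before any calculation? The forecaster judged that neither partner was strongly activated. It reasoned that the triple bond would react somewhat reluctantly because its in-plane pi bond should be rigid. The forecaster guessed the height of the barrier from those two points. The forecaster reasoned that the carbon-carbon bond would lead at the saddle point. It argued that the carbon-oxygen bond would lag because oxygen should be less polarizable. It expected C6-C8 to be the shorter of the two forming bonds and the more advanced in bond order.

So what does the saddle point look like? The optimised structure has 2.29 Å for C6-C8 and 2.31 Å for O5-C9 at the transition state. Take the carbon-carbon bond: the forecast of 2.22 Å for C6-C8 was 0.07 Å too short, which counts as a hit. The forecast of 2.42 Å for O5-C9 was 0.11 Å too long, which counts as a hit. For scale, the finished ring has C6-C8 at 1.44 Å at the product end of the path and O5-C9 at 1.34 Å.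

How far has each bond come? The calculation finds a bond order of 0.24 for C6-C8 at the transition state and a bond order of 0.19 for O5-C9. C6-C8 has made 20% of its change in bond order, and O5-C9 has made 17% of its change in bond order. The blind forecast that C6-C8 would be further along than O5-C9 at the transition state does not hold: at the transition state, C6-C8 and O5-C9 are about equally far along.

Where does that place the saddle point on the path? This is an early transition state, and along the path the bonds change in one stage. What moves as you cross it? The structure has a single imaginary frequency of 428i cm-1. Of the stretching of the two forming bonds in the imaginary mode, C6-C8 makes up 63%.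

Which pair of frontier orbitals lies closer? The gap from the HOMO of partner B to the LUMO of partner A at B3LYP-D3(BJ)/def2-SVP, 4.0 eV, is smaller than the gap from the HOMO of partner A to the LUMO of partner B at B3LYP-D3(BJ)/def2-SVP, 7.4 eV. The electrons stay where they were in net terms, with a net charge of 0.00 e on partner A at the transition state and a net charge of 0.00 e on partner B at the transition state.

Now the energies. Unless something else is named, barriers are counted from the complex of the two partners and given in electronic energy, in the gas phase, at ωB97M-V/def2-TZVP//B3LYP-D3(BJ)/def2-SVP. How high is the climb? The calculation gives a 24.5 kcal/mol barrier at ωB97M-V/def2-TZVP//B3LYP-D3(BJ)/def2-SVP in the gas phase, in electronic energy, above the complex of the two partners. The blind forecast of 14.0 kcal/mol for the barrier in electronic energy above the complex of the two partners at ωB97M-V/def2-TZVP//B3LYP-D3(BJ)/def2-SVP in the gas phase was 10.5 kcal/mol too low. What does it cost to bend each partner into shape? The electronic distortion energy of partner B at B3LYP-D3(BJ)/def2-SVP in the gas phase, 10.1 kcal/mol, is smaller than that of partner A, 17.0 kcal/mol. And where does the step end? The path closes with a -80.0 kcal/mol reaction energy at ωB97M-V/def2-TZVP//B3LYP-D3(BJ)/def2-SVP in the gas phase, in electronic energy, between the minima at the two ends of the path.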